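In `[N-:2]=[N+:8]=[N:6][C:3](=O)[CH2:7]C1OCCO1` the carbonyl carbon C3 carries an oxygen, the azide nitrogen N6 and the methylene carbon C7. C7 in turn is joined to a five-membered dioxolane ring, whose two oxygens stand one carbon away from it. N6 is followed by N8 and the terminal N2. To reach `O=[C:3]=[N:6][CH2:7]C1OCCO1` and `[N:2]#[N:8]`, C7-C3 breaks, N6-N8 breaks and C7-N6 forms, all in the same step.

The forecaster reasoned that migration and nitrogen release would go in one event, with no free nitrene between them. It reasoned that the terminal nitrogen pair should need scarcely any reorganisation to leave. A primary alkyl carbon was expected to migrate with middling ease, and the ring oxygens were thought to be too remote to help or hinder. The forecaster assumed that the conformation needed for migration would cost next to nothing. It expected a barrier typical of three bonds changing at once. For the reaction energy the forecaster argued that a very stable dinitrogen and a stabilised isocyanate should outweigh the loss of one carbon-carbon bond and one weak nitrogen-nitrogen bond.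

A convention comes before any value: the level is ωB97M-V/def2-TZVP//B3LYP-D3(BJ)/def2-SVP in the gas phase and the energies are given in electronic energy, unless something else is named; a barrier is counted from the reactant at its lowest located minimum. For this saddle point the calculation finds a barrier in electronic energy above the reactant at its lowest located minimum at ωB97M-V/def2-TZVP//B3LYP-D3(BJ)/def2-SVP in the gas phase that comes to 27.7 kcal/mol. On the height of the step, the blind forecast of 28.0 kcal/mol for the barrier in electronic energy above the reactant at its lowest located minimum at ωB97M-V/def2-TZVP//B3LYP-D3(BJ)/def2-SVP in the gas phase was 0.3 kcal/mol too high, which counts as a hit. The blind forecast of -18.0 kcal/mol for the reaction energy in electronic energy between the separate, relaxed molecules of the two sides at ωB97M-V/def2-TZVP//B3LYP-D3(BJ)/def2-SVP in the gas phase was 37.1 kcal/mol too high; the computed value is a reaction energy of -55.1 kcal/mol in electronic energy between the separate, relaxed molecules of the two sides at ωB97M-V/def2-TZVP//B3LYP-D3(BJ)/def2-SVP in the gas phase.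

The same saddle point can be quoted in other kinds of energy. With vibrations included at their lowest level, going from electronic energy to electronic energy with zero-point energy at B3LYP-D3(BJ)/def2-SVP in the gas phase lowers the barrier, counted from the reactant at its lowest located minimum, by 3.0 kcal/mol. The enthalpy of activation is the difference in heat content between the saddle point and the reactant, that is, the electronic energy with zero-point and thermal terms added. Quoted that way, the step has a barrier in enthalpy above the reactant at its lowest located minimum at ωB97M-V/def2-TZVP//B3LYP-D3(BJ)/def2-SVP in the gas phase that comes to 25.2 kcal/mol. The harmonic treatment then yields a barrier in free energy (harmonic, 1 atm) above the reactant at its lowest located minimum at ωB97M-V/def2-TZVP//B3LYP-D3(BJ)/def2-SVP in the gas phase that comes to 24.0 kcal/mol. Treating the low modes after Grimme and moving to the other standard state leaves a barrier in free energy (low modes after Grimme, 1 M) above the reactant at its lowest located minimum at ωB97M-V/def2-TZVP//B3LYP-D3(BJ)/def2-SVP in the gas phase that comes to 24.3 kcal/mol.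

The starting point of the count is a separate matter. Following the path back from the saddle point ends in a minimum of its own. With that minimum as the zero, the step shows a barrier in electronic energy above the minimum at the reactant end of the path at ωB97M-V/def2-TZVP//B3LYP-D3(BJ)/def2-SVP in the gas phase that comes to 28.0 kcal/mol.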